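Which bonds have to be made and broken in `O=[S:8]1(=O)[CH2:7][C:5](c2ccccc2)=[C:1](C(F)(F)F)[CH2:2]1>>O=[S:8]=O.FC(F)(F)[C:1]([C:5](c1ccccc1)=[CH2:7])=[CH2:2]`, and how high is the barrier of this step?

The step drawn here, read from left to right, is a cheletropic loss of sulfur dioxide from a 3-sulfolene to a diene. Two bonds have to break, C7-S8 and C2-S8, and both of them end at the same sulfur atom. Three other bonds change their order along the carbon chain: C7-C5 rises to a double bond, C1-C2 rises to a double bond, and C5-C1 drops to a single bond. No new bond forms between atoms that stood apart in the reactant.

Now take the reactant piece by piece. It is one molecule with a five-membered ring, and the ring runs from S8 to C7, C5, C1, C2 and back to S8. S8 is the one heteroatom in the ring. It carries two oxygen atoms, each by a double bond, and its two ring neighbours are the methylene groups C7 and C2. C5 and C1 are the two carbons of the ring's double bond. Each of them carries one substituent and no hydrogen: C5 bears a phenyl group and C1 bears a trifluoromethyl group. The two halves of the ring therefore differ: C7 is attached to the carbon with the phenyl group, and C2 to the carbon with the trifluoromethyl group. Neither substituent has a bond among those that change, and both oxygen atoms remain on sulfur.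

The products are two molecules: sulfur dioxide, which holds S8 and its two oxygen atoms with no carbon on sulfur, and an open-chain diene whose two ends, C7 and C2, are now terminal methylene groups.

Counted from the reactant at its lowest located minimum; in this class one molecule passes through the saddle point; all at B3LYP-D3(BJ)/def2-SVP, geometries and harmonic frequencies too, as an ideal gas at 298.15 K and 1 atm. From electronic to Gibbs free energy a barrier adds three changes: zero-point energy, thermal enthalpy, and entropy times minus the temperature. In electronic energy 20.4 kcal/mol, in free energy 17.9 kcal/mol: this reaction's correction comes to -2.5 kcal/mol. By itself the entropy term is -0.8 kcal/mol: on one molecule's way to the saddle point, translation and nearly all rotation stay as they were. 488 reactions of the class are counted: their median correction is -2.6 kcal/mol, and four of five run from -3.3 kcal/mol to -1.8 kcal/mol; here it lies inside that range. Taking 2.6 kcal/mol off the electronic barrier of each of these reactions gave the one in free energy to within 0.8 kcal/mol in at least four cases in five: the margin to keep. For this reaction the median correction gives 17.8 kcal/mol, the computed barrier 17.9 kcal/mol: a gap of 0.1 kcal/mol, inside the margin. With the geometries unchanged, a better level, ωB97M-V/def2-TZVP, gives this step an electronic barrier of 34.6 kcal/mol.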